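The bonds to be made and broken are read from the labelled reaction `C[c:8]1[n:7][n:1][cH:10][n:2][n:6]1.CCC[CH:5]=[CH2:4]>>CCC[C@@H:5]1[C@@H:10]2[N:1]=[N:7][C@@:8](C)([N:6]=[N:2]2)[CH2:4]1`. As drawn, from left to right, this step is a Diels-Alder reaction of an azine with an alkene. The azine is `C[c:8]1[n:7][n:1][cH:10][n:2][n:6]1`, a six-membered ring of four nitrogen atoms and two carbon atoms, in the ring sequence C8, N7, N1, C10, N2, N6. C8 and C10 stand opposite each other in this ring, linked by the nitrogen pairs N7 and N1 on one side and N6 and N2 on the other. C8 bears a methyl group and C10 bears one hydrogen. The alkene is `CCC[CH:5]=[CH2:4]`, with a terminal double bond between C4 and C5. C4 is a methylene end, and C5 bears one hydrogen and a propyl chain. Two bonds form: C8-C4 joins the methyl-bearing ring carbon to the methylene end, and C10-C5 joins the hydrogen-bearing ring carbon to the propyl-bearing alkene carbon. No bond of the reactants breaks as drawn. C4-C5 drops to a single bond. The four ring bonds C8-N6, C8-N7, N2-C10 and N1-C10 each drop to a single bond, and N6-N2 and N7-N1 each rise to a double bond. The product `CCC[C@@H:5]1[C@@H:10]2[N:1]=[N:7][C@@:8](C)([N:6]=[N:2]2)[CH2:4]1` is a bridged bicycle in which C8 and C10 are linked by three bridges of two atoms each: N7 and N1, N6 and N2, C4 and C5. C8 now bears the methyl group, N6, N7 and C4, and C10 bears hydrogen, N1, N2 and C5. On geometries from B3LYP-D3(BJ)/def2-SVP throughout: electronic energies in the gas phase, with barriers from the separated molecules. This step's barrier reads 8.8 kcal/mol at B3LYP-D3(BJ)/def2-SVP and 12.0 kcal/mol at B3LYP-D3(BJ)/def2-TZVP, a move by +3.2 kcal/mol. Among the 221 steps of its class computed alike the median move is +4.3 kcal/mol; between +3.6 kcal/mol and +5.5 kcal/mol lie eight of ten: this step lies under the lower end of that span. What to allow for on a next step of this class computed alike: 1.2 kcal/mol around the barrier at B3LYP-D3(BJ)/def2-SVP with the class's median added, as in eight of ten or more of these steps. Tried on this step: 13.1 kcal/mol expected, 12.0 kcal/mol found at B3LYP-D3(BJ)/def2-TZVP: off by 1.1 kcal/mol, inside the allowance.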